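`CC[C:5]#[N+:6][CH-:3][C:4](C(F)(F)F)=[CH2:9]`

Let us take this one from the drawing, and you do the reading. What sits on C5? An ethyl group, and C5 is triple-bonded to N6, which carries the formal positive charge. What sits next to N6? C3, a carbon with one hydrogen and the formal negative charge. C3 is bonded to C4, and C4 holds the trifluoromethyl group and a double bond to the methylene end, C9. Here is the whole reaction: `CC[C:5]#[N+:6][CH-:3][C:4](C(F)(F)F)=[CH2:9]>>CC[C:5]1=[N:6][CH:3]=[C:4](C(F)(F)F)[CH2:9]1`. As drawn, from left to right, this step is a 1,5-electrocyclisation of a C-vinyl nitrile ylide.

Now compare the two sides. The product as drawn holds a five-membered ring with one nitrogen in it. Walk round that ring and you pass C5, N6, C3, C4 and C9. One bond forms, C5-C9, and it closes the ring. As drawn, C5-N6 drops to a double bond, C3-C4 rises to a double bond and C4-C9 drops to a single bond. The ethyl group stays on C5 and the trifluoromethyl group stays on C4. The product carries no formal charges.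

You need two conventions for the walk along the path. Unless something else is named, an energy here is an electronic energy at B3LYP-D3(BJ)/def2-SVP in the gas phase and a barrier is counted from the minimum at the reactant end of the path. Bond orders are Wiberg bond orders in the IAO basis. Three things are open: how high the path climbs, where on it the transition state stands, and how far the new bond has come there.

Look at C5 and C9, the two atoms of the new bond: in the calculation, 1% into the stretch of the path in which the bonds change, the electronic energy at B3LYP-D3(BJ)/def2-SVP in the gas phase stands at 8.8 kcal/mol above the minimum at the reactant end of the path; C5-C9 is 2.82 Å long (bond order 0.15).

How high does the path climb, then? The calculation finds a barrier of 13.1 kcal/mol at B3LYP-D3(BJ)/def2-SVP in the gas phase, in electronic energy, above the minimum at the reactant end of the path. Beside it stands a barrier of 10.4 kcal/mol at ωB97M-V/def2-TZVP//B3LYP-D3(BJ)/def2-SVP in the gas phase, in electronic energy, above the minimum at the reactant end of the path.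

Where does the transition state lie? Along the path, 34% of the stretch of the path in which the bonds change lies before the transition state.

And is that transition state early or late? Early or late is judged here by the bond order: the forming bond has come 25% of its way at the transition state (early under 40%, late over 60%), which makes it early; the place on the way, in per cent of the stretch, is a second measure. Along the path the bonds change in one stage.

Turn to C5-C9 once more, the bond that closes the ring: along the computed path, 34% into the stretch of the path in which the bonds change, the electronic energy at B3LYP-D3(BJ)/def2-SVP in the gas phase stands at 13.1 kcal/mol above the minimum at the reactant end of the path; C5-C9 is 2.44 Å long (bond order 0.33). From the point at 34% of that stretch the energy has 54.9 kcal/mol yet to fall to the minimum at the product end of the path. The step comes out with a -41.8 kcal/mol reaction energy at B3LYP-D3(BJ)/def2-SVP in the gas phase, in electronic energy, between the minima at the two ends of the path. This step's reaction energy is better taken from ωB97M-V/def2-TZVP, which on the same geometries gives -50.9 kcal/mol.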